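Start with what is drawn. In `C[Si](C)(C)O[C@@H:6]([O:4][CH:5]=[CH2:1])[CH:8]=[CH2:7]` the carbon C6 carries four different things: a hydrogen, the trimethylsilyloxy group, the vinyl group made of C8 and C7, and the oxygen O4, which leads on to a second vinyl group made of C5 and C1. The product `C[Si](C)(C)O/[CH:6]=[CH:8]/[CH2:7][CH2:1][CH:5]=[O:4]` is an open chain with an aldehyde at one end and a silyl enol ether at the other. To get there, C1-C7 forms and O4-C6 breaks. C5-O4 rises to a double bond, and so does C6-C8. C1-C5 drops to a single bond, and C8-C7 drops to a single bond. The reacting atoms form a ring of six atoms at the transition state, and its shape in the calculation is a boat.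

The forecaster reasoned that the silyloxy oxygen on C6 would steady positive character growing there as O4 leaves. It reasoned that the same oxygen would end up on a double bond in the product, and that both effects should make the step easier and the energy release greater than without the group. The forecaster argued that a carbonyl group replaces an alkene and that a carbon-carbon single bond replaces a weaker carbon-oxygen one. For the boat it expected a penalty on top of the chair barrier.

Now the energies need a convention: the level is ωB97M-V/def2-TZVP//B3LYP-D3(BJ)/def2-SVP in the gas phase and the energies are given in electronic energy, unless something else is named; a barrier is counted from the reactant at its lowest located minimum. For this saddle point the calculation gives a barrier in electronic energy above the reactant at its lowest located minimum at ωB97M-V/def2-TZVP//B3LYP-D3(BJ)/def2-SVP in the gas phase that comes to 32.5 kcal/mol. On the height of the climb, the blind forecast of 29.0 kcal/mol for the barrier in electronic energy above the reactant at its lowest located minimum at ωB97M-V/def2-TZVP//B3LYP-D3(BJ)/def2-SVP in the gas phase lies 3.5 kcal/mol under the calculated value. Across the whole step the calculation finds a reaction energy of -15.4 kcal/mol in electronic energy between the separate, relaxed molecules of the two sides at ωB97M-V/def2-TZVP//B3LYP-D3(BJ)/def2-SVP in the gas phase. The blind forecast of -20.0 kcal/mol for the reaction energy in electronic energy between the separate, relaxed molecules of the two sides at ωB97M-V/def2-TZVP//B3LYP-D3(BJ)/def2-SVP in the gas phase lies 4.6 kcal/mol under the calculated value.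

The same saddle point can be quoted from another starting point. Counting from the end of the path itself leads to a barrier in electronic energy above the minimum at the reactant end of the path at ωB97M-V/def2-TZVP//B3LYP-D3(BJ)/def2-SVP in the gas phase that comes to 32.3 kcal/mol.

Then there is the method, with the geometries kept as they are: the barrier in electronic energy above the reactant at its lowest located minimum in the gas phase, always with the saddle point and the minima on both sides as optimised at B3LYP-D3(BJ)/def2-SVP, comes to 24.3 kcal/mol at B3LYP-D3(BJ)/def2-SVP, 33.8 kcal/mol at M06-2X/def2-TZVP, 28.0 kcal/mol at PBE0-D3(BJ)/def2-SVP, 31.2 kcal/mol at ωB97X-D/def2-TZVP and 32.5 kcal/mol at ωB97M-V/def2-TZVP. Taken as shifts, set against B3LYP-D3(BJ)/def2-SVP, PBE0-D3(BJ)/def2-SVP//B3LYP-D3(BJ)/def2-SVP raises the barrier, counted from the reactant at its lowest located minimum, by 3.7 kcal/mol, both in electronic energy in the gas phase. Next in the series, set against B3LYP-D3(BJ)/def2-SVP, ωB97X-D/def2-TZVP//B3LYP-D3(BJ)/def2-SVP raises the barrier, counted from the reactant at its lowest located minimum, by 6.9 kcal/mol, both in electronic energy in the gas phase. Finally, set against B3LYP-D3(BJ)/def2-SVP, M06-2X/def2-TZVP//B3LYP-D3(BJ)/def2-SVP raises the barrier, counted from the reactant at its lowest located minimum, by 9.5 kcal/mol, both in electronic energy in the gas phase.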